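Question: for the step `Clc1cccc(=[S:4])[nH:7]1.[OH2:9]>>Clc1cccc([SH:4])[n:7]1.[OH2:9]`, which bonds change, how far has each come at the transition state, and how high is the barrier?

The ring has six atoms. N7 carries H7, one ring neighbour of N7 bears the chlorine, and the other holds S4 by a double bond. S4 carries no hydrogen as drawn. Partner A is `[S:4]=c1cccc(Cl)[nH:7]1`, which bears H7, S4 and N7, and partner B is `[OH2:9]`, which bears H9 and O9. The step drawn here, read from left to right, is a tautomerisation by a 1,3-proton shift over one relay molecule. H7-N7 and O9-H9 break, while H7-O9 and S4-H9 form. So H7 passes from N7 to O9, and H9 passes from O9 to S4.

How long are these four bonds at the saddle point? The path starts with H7-N7 at 1.04 Å at the reactant end of the path and O9-H9 at 0.98 Å. The optimised saddle point has 1.05 Å for H7-O9 and 1.71 Å for S4-H9 and 1.57 Å for H7-N7 and 1.17 Å for O9-H9 at the transition state. The path ends with H7-O9 at 0.99 Å at the product end of the path and S4-H9 at 1.36 Å.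

How far has each bond come? By bond order is meant the Wiberg bond order in the IAO basis, by charge the IAO charge, at B3LYP-D3(BJ)/ma-def2-SVP (with p functions on hydrogen). On the side of H7, H7-N7 stands at 80% of its change in bond order at the transition state, and H7-O9 stands at 78% of its change in bond order. On the side of H9, S4-H9 stands at 42% of its change in bond order, and O9-H9 stands at 41% of its change in bond order. What is the sequence along the path? Along the path H7-N7 and H7-O9 change together. Along the path O9-H9 lags behind H7-N7, and along the path S4-H9 lags behind H7-N7.

Where does the saddle point lie between the two ends? The saddle point is late, and on average the four forming and breaking bonds stand at 60% of their change in bond order at the transition state. The path has a single stage.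

Which partner gives electrons? Partner B has given up 0.10 e of charge at the transition state, and partner A has taken up 0.10 e of charge at the transition state.

What does it cost to bend each partner into shape? Unless something else is named, barriers are counted from the separated molecules and given in electronic energy, in a conductor-like polarizable continuum model of water, at ωB97X-D/def2-TZVP//B3LYP-D3(BJ)/ma-def2-SVP (with p functions on hydrogen); the geometries were optimised in that medium too. For the bending itself, the electronic distortion energy of partner A at B3LYP-D3(BJ)/ma-def2-SVP (with p functions on hydrogen) in a conductor-like polarizable continuum model of water, 57.8 kcal/mol, is larger than that of partner B, 16.2 kcal/mol. In the calculation, the 57.8 kcal/mol of electronic energy to distort partner A, the 16.2 kcal/mol of electronic energy to distort partner B and the electronic interaction energy of -67.0 kcal/mol between them add up to the barrier of 7.0 kcal/mol in electronic energy above the separated molecules at B3LYP-D3(BJ)/ma-def2-SVP (with p functions on hydrogen) in a conductor-like polarizable continuum model of water.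

How high is the barrier at the other levels? Level after level on the same structures (the saddle point and the minima on both sides, from B3LYP-D3(BJ)/ma-def2-SVP (with p functions on hydrogen)), the barrier in electronic energy above the separated molecules in a conductor-like polarizable continuum model of water reads 7.0 kcal/mol at B3LYP-D3(BJ)/ma-def2-SVP (with p functions on hydrogen), 7.7 kcal/mol at B3LYP-D3(BJ)/def2-TZVP, 8.2 kcal/mol at M06-2X/def2-TZVP, 8.4 kcal/mol at ωB97M-V/def2-TZVP and 9.7 kcal/mol at ωB97X-D/def2-TZVP.

Where does the step end? The two sides stand apart by a 2.5 kcal/mol reaction energy between the separate, relaxed molecules of the two sides, in electronic energy at ωB97X-D/def2-TZVP//B3LYP-D3(BJ)/ma-def2-SVP (with p functions on hydrogen) in a conductor-like polarizable continuum model of water.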